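Bonds to account for in `C1N[C@@H:3]([CH:1]=[O:6])[C@H:7]1[OH:8]>>C(N[CH:3]=[CH:1][OH:6])[CH:7]=[O:8]`: O6-H8 to make, O8-H8 and C7-C3 to break. What changes in this step is this: a hydrogen-oxygen bond forms, a carbon-carbon bond breaks, a hydrogen-oxygen bond breaks, a carbon-carbon single bond becomes a double bond, a carbon-oxygen single bond becomes a double bond and a carbon-oxygen double bond becomes a single bond; the class of this step holds steps that start from one molecule, taken from two public data sets and computed anew, that share one pattern of such changes with it. The sorting looks at the changing bonds and at which of them share an atom, at nothing beyond in the molecule; the members hold up to 10 non-hydrogen atoms.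

The reactant is a four-membered ring of one nitrogen and three carbons: the nitrogen, an unlabelled methylene carbon, C7 and C3. C3 is bonded to the ring nitrogen and carries one hydrogen and a formyl group, which is C1 double-bonded to O6, with one hydrogen on C1. C7 sits between C3 and the ring methylene and carries one hydrogen and the hydroxyl group, O8 bearing H8. The ring nitrogen bears a hydrogen of its own. C7-C3 is a ring bond, so breaking it opens the ring. H8 leaves O8 for O6 of the formyl group. O8-C7 rises to a double bond, C3-C1 rises to a double bond and C1-O6 drops to a single bond. At the saddle point H8, O6, C1, C3, C7 and O8 form a ring of six atoms. The product is an open chain with two new groups: an aldehyde at C7, which now bears O8, one hydrogen and the methylene carbon, and an enol at the other end, where C3 bears the nitrogen and one hydrogen, and C1 bears one hydrogen and the new hydroxyl group.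

Gas phase, electronic energies, barriers from the minimum at the reactant end of the path; the geometries come from B3LYP-D3(BJ)/def2-SVP. Between M06-2X/def2-TZVP and ωB97M-V/def2-TZVP this step's barrier moves by +1.6 kcal/mol: from 24.3 kcal/mol to 25.9 kcal/mol. Over 36 steps of the class, computed alike, that change has a median of +1.7 kcal/mol; its middle eight tenths run from +0.9 kcal/mol to +2.2 kcal/mol: this step lies inside that span. An estimate for a next step of the class computed alike: its barrier at M06-2X/def2-TZVP and the class's median on top, 0.8 kcal/mol either way, for the barrier at ωB97M-V/def2-TZVP; eight of ten or more of the counted steps bear that out. Two distances for this step: 1.6 kcal/mol between its barriers at M06-2X/def2-TZVP and at ωB97M-V/def2-TZVP as they stand, 0.1 kcal/mol once the median is added (26.0 kcal/mol): the latter is within the allowance. The 36 steps counted include this step.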